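`C/[N:5]=[C:9](\C)[O:8][c:4]1ccc(F)cc1`

Which bonds have to be made and which broken here: is C4-N5 the new one and C4-O8 the one that goes, or is it the reverse? Look at the step as drawn: `C/[N:5]=[C:9](\C)[O:8][c:4]1ccc(F)cc1>>C[N:5]([C:9](C)=[O:8])[c:4]1ccc(F)cc1`. The step drawn here, read from left to right, is a Chapman rearrangement.

Start on the left. What have you got? An imidate, a single neutral molecule: O8 links the benzene ring at C4 to C9, and C9 is joined by a double bond to N5. Now the right. What stands there? A tertiary amide, an isomer of the left-hand molecule, with its carbonyl group at C9. Read the two sides against each other and you have your answer. C4-N5 forms, a new bond between the ring carbon and the nitrogen. C4-O8 breaks, and O8 stays bound to C9 alone. What becomes of the bonds at C9? O8-C9 rises to a double bond, while C9-N5 drops to a single bond. And what sits at the reacting atoms? C4 is a ring carbon, and the fluorine stands para to it, on the carbon opposite. N5 carries a methyl group, and C9 carries one too; the left-hand drawing puts these two methyl groups on the same side of the double bond between C9 and N5.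

Throughout this class one molecule becomes another; a single level serves throughout, B3LYP-D3(BJ)/def2-SVP in the gas phase, for geometries and harmonic frequencies too; a reaction energy here is the product side's energy less the reactant side's, taken between the reactant and the product, each at its lowest located minimum; 298.15 K, every species an ideal gas at 1 atm. The electronic reaction energy of this step, -21.3 kcal/mol, becomes -20.2 kcal/mol in free energy: the correction amounts to +1.1 kcal/mol. By itself the entropy term is +0.6 kcal/mol: no molecule is gained or lost, so little free motion is traded for vibration or back; the remaining +0.5 kcal/mol of the correction comes from zero-point energy and thermal enthalpy. Over all 14,077 computed steps in which one molecule becomes another, whatever their class, none larger than 26 non-hydrogen atoms, the median correction is 0.0 kcal/mol, four in five from -1.7 kcal/mol to +2.8 kcal/mol; so a step of no known class is estimated by its electronic reaction energy unchanged, with 2.8 kcal/mol as the margin. The 151 steps counted for this class have their median correction at +1.0 kcal/mol, and four in five of the corrections lie between +0.4 kcal/mol and +1.9 kcal/mol; this step lies inside that range. To estimate the reaction energy in free energy of a further step of this class, add 1.0 kcal/mol to its electronic reaction energy and allow 0.9 kcal/mol, that range's farthest reach from its median; such a margin covers the correction alone and says nothing of how accurate either reaction energy is. Here the rule by the count of molecules leaves -21.3 kcal/mol as it stands, and the calculation gives -20.2 kcal/mol: a gap of 1.1 kcal/mol, inside that rule's margin of 2.8 kcal/mol. Worked with the class's median, -21.3 kcal/mol plus 1.0 kcal/mol comes to -20.3 kcal/mol, 0.1 kcal/mol from the computed -20.2 kcal/mol, inside the class's margin of 0.9 kcal/mol; here the class's rule comes nearer.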